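`F[B-:7](F)([CH2:6][CH:4]=[CH2:1])[N+:8](Cc1ccccc1Cl)=[CH2:3]`

C1-C3 has to form and C6-B7 has to break in the step `F[B-:7](F)([CH2:6][CH:4]=[CH2:1])[N+:8](Cc1ccccc1Cl)=[CH2:3]>>F[B:7](F)[N:8](Cc1ccccc1Cl)[CH2:3][CH2:1][CH:4]=[CH2:6]`. The step drawn here, read from left to right, is a transfer of the allyl group from boron to the imine carbon within the adduct of an allylborane with an imine, over a ring of six, giving an aminoborane.

What does the reactant carry at its reacting atoms? In `[CH2:1]=[CH:4][CH2:6][B-:7](F)(F)[N+:8](=[CH2:3])Cc1ccccc1Cl`, B7 has a formal negative charge and N8, bonded to it, a formal positive charge. B7 bears two fluorines, N8 and the methylene carbon C6 of the allyl group. In that group C6 stands by a single bond to C4, and C4 by a double bond to the terminal methylene carbon C1. N8 bears a benzyl group, with a chlorine on the ring carbon next to the one that holds the benzylic methylene, and a double bond to the methylene carbon C3.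

Which other bonds change as drawn? N8-C3 drops to a single bond, C1-C4 drops to a single bond, and C4-C6 rises to a double bond.

What shape do the reacting atoms take at the saddle point? C1, C3, N8, B7, C6 and C4 form a ring of six atoms there, in the chair form.

What is new in the product? In `[CH2:6]=[CH:4][CH2:1][CH2:3][N:8](Cc1ccccc1Cl)[B:7](F)F` the new bond C1-C3 puts a chain of four carbons on N8, ending in the terminal methylene carbon C6. B7 now bears the two fluorines and N8 alone, and the formal charges of the reactant are gone.

Gas phase, electronic energies, barriers from the reactant at its lowest located minimum; the geometries come from B3LYP-D3(BJ)/def2-SVP.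

-1.2 kcal/mol: by so much this step's barrier moves from B3LYP/def2-SVP, 6.5 kcal/mol, to B3LYP-D3(BJ)/def2-SVP, 5.3 kcal/mol. In its class the 192 steps computed alike have a median move of -1.5 kcal/mol; eight of ten moves range from -2.7 kcal/mol to -0.6 kcal/mol: this step lies inside that span. For a next step of this class computed alike, add the class's median to its barrier at B3LYP/def2-SVP and allow 1.2 kcal/mol either way for the barrier at B3LYP-D3(BJ)/def2-SVP: in eight of ten cases or more a counted step stayed within the allowance. With no median added, this step's two barriers, 6.5 kcal/mol and 5.3 kcal/mol, are 1.2 kcal/mol apart; counting the median in, the sum is 5.0 kcal/mol, the distance 0.3 kcal/mol: within the allowance. This step is itself among the 192 steps counted.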